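What does the step `O=[C:7]=[CH:8]/[CH:2]=[C:1](/C1OCCO1)[CH:4]=[CH2:3]>>O=[C:7]1[CH2:3][CH:4]=[C:1](C2OCCO2)[CH:2]=[CH:8]1` do to its bonds, and how high is its barrier?

Start with the bonds that have to be made and broken. C7-C3 forms, and it is the one new bond of the step. No bond breaks outright: nothing leaves, and no hydrogen moves. The remaining changes are changes of order. C7-C8 drops to a single bond. C2-C1 drops to a single bond, and so does C4-C3. C8-C2 rises to a double bond, and C1-C4 rises to a double bond.

Now walk along the reactant from one end to the other. C7 carries the oxygen and is doubly bonded on both sides, to that oxygen and to C8. C8 is joined to C2, C2 is doubly bonded to C1, C1 is joined to C4, and C4 is doubly bonded to C3, the methylene end. That makes an open chain of six carbons with C7 and C3 at its two ends. As drawn, C8 and C4 stand on the same side of the double bond C2-C1, so the two ends of the chain lie on one side of it and a ring can close.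

Count the pairs of the chain: three double bonds go in, and two double bonds and one new single bond come out. The ring of the product has six atoms: C7, C8, C2, C1, C4 and C3. C7 becomes a ketone carbon, now flanked by C3 and C8, and C3 keeps its two hydrogens as a ring member. The five-membered ring with its two oxygen atoms stays on C1, and none of its bonds changes.

So much for the structures; the height of the barrier is the next question.

Energies are electronic, at B3LYP-D3(BJ)/def2-SVP; the barrier is counted from the minimum at the reactant end of the path; each number in a solvent rests on single points at the gas-phase geometries and is set against the gas phase; 0.5 kcal/mol or less counts as about the same. For this ring closure the calculation finds a barrier of 6.7 kcal/mol in the gas phase. In acetonitrile the conductor-like model lowers the barrier by 0.1 kcal/mol and SMD lowers it by 0.3 kcal/mol: both count as about the same as in the gas phase. In toluene the conductor-like model leaves the barrier unchanged to the tenth of a kcal/mol and SMD lowers it by 0.4 kcal/mol: both count as about the same as in the gas phase. Between the two solvents in the conductor-like model the barrier differs by 0.1 kcal/mol, which counts as about the same. By charge is meant the IAO charge. The labelled atoms are the six carbons C7, C8, C2, C1, C4 and C3 of the chain as drawn, and at them C7-C3 forms while C8-C2, C1-C4, C7-C8, C2-C1 and C4-C3 change their order. At the transition state the labelled atoms bear 0.12 e less charge, signs aside, than at the reactant end of the path. Take 100 steps computed alike whose labelled atoms bear over 0.10 e less charge, signs aside, at the transition state: acetonitrile in the conductor-like model lowers the barrier in 31 of them, leaves it about the same in 35 and raises it in 34; this step is among the 35 with about the same barrier; in SMD acetonitrile leaves this step's barrier about the same.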